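What sits on the reacting atoms? The drawing is `C[C:7](C)=[CH:2][N+](=O)[O-].C1CC1[C:6](=[O:4])[O:5][OH:9]>>C[C:7]1(C)[C@@H:2]([N+](=O)[O-])[O:9]1.C1CC1[C:6]([OH:4])=[O:5]`. C2 carries a nitro group and one hydrogen, C7 carries two methyl groups, and a double bond joins C2 and C7. In the second molecule a cyclopropyl ring stands on C6, C6 bears O4 and O5, O5 is bonded to O9, and O9 to H9. Three bonds must form, C7-O9, C2-O9 and H9-O4, and two must break, O9-H9 and O9-O5. C7-C2 drops to a single bond. C6-O4 drops to a single bond and O5-C6 rises to a double bond. As drawn, from left to right, this step is an epoxidation of an alkene by a peracid (the Prilezhaev reaction).

How high should the barrier be? The forecaster reasoned that the peracid acts as the electrophile, so the nitro group should slow the transfer. It reasoned that the two methyl groups should push density back into the double bond. The forecaster judged the net effect to be a barrier above that of a simple alkene with the same peracid. The energy of the whole step should be strongly downhill, with a weak oxygen-oxygen bond and a carbon-carbon pi bond traded for two strong carbon-oxygen bonds. The forecaster thought that lost conjugation of the nitro group would temper this somewhat.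

What exactly is being counted? What follows is electronic energy at ωB97M-V/def2-TZVP on geometries from B3LYP-D3(BJ)/def2-SVP in the gas phase, with each barrier counted from the separated molecules, wherever nothing else is named. On that footing the calculation finds a barrier of 29.3 kcal/mol above the separated molecules, in electronic energy at ωB97M-V/def2-TZVP//B3LYP-D3(BJ)/def2-SVP in the gas phase. The blind forecast of 22.0 kcal/mol for the barrier in electronic energy above the separated molecules at ωB97M-V/def2-TZVP//B3LYP-D3(BJ)/def2-SVP in the gas phase was 7.3 kcal/mol too low.

Does that number survive a change in the kind of energy? Zero-point motion comes next, with a barrier of 28.6 kcal/mol above the separated molecules, in electronic energy with zero-point energy at ωB97M-V/def2-TZVP//B3LYP-D3(BJ)/def2-SVP in the gas phase. The following rung is a barrier of 28.6 kcal/mol above the separated molecules, in enthalpy at ωB97M-V/def2-TZVP//B3LYP-D3(BJ)/def2-SVP in the gas phase. What of free energy? The step shows a barrier of 40.3 kcal/mol above the separated molecules, in free energy (harmonic, 1 atm) at ωB97M-V/def2-TZVP//B3LYP-D3(BJ)/def2-SVP in the gas phase. Do the low modes matter? Their treatment gives a barrier of 41.7 kcal/mol above the separated molecules, in free energy (low modes after Grimme, 1 atm) at ωB97M-V/def2-TZVP//B3LYP-D3(BJ)/def2-SVP in the gas phase.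

One choice remains open. The standard state of a free energy among dissolved molecules is the fixed reference concentration at which every species is counted. With that reference the harmonic count is a barrier of 38.4 kcal/mol above the separated molecules, in free energy (harmonic, 1 M) at ωB97M-V/def2-TZVP//B3LYP-D3(BJ)/def2-SVP in the gas phase. Its partner for the low modes is a barrier of 39.8 kcal/mol above the separated molecules, in free energy (low modes after Grimme, 1 M) at ωB97M-V/def2-TZVP//B3LYP-D3(BJ)/def2-SVP in the gas phase.

Are the separated molecules the right zero at all? The path itself begins at a complex of the two partners. From that minimum the calculation has a barrier of 35.2 kcal/mol above the complex of the two partners, in electronic energy at ωB97M-V/def2-TZVP//B3LYP-D3(BJ)/def2-SVP in the gas phase. The free-energy count from there stands at a barrier of 34.3 kcal/mol above the complex of the two partners, in free energy (harmonic, 1 M) at ωB97M-V/def2-TZVP//B3LYP-D3(BJ)/def2-SVP in the gas phase. How far apart do the two zeros lie? Counted from the complex of the two partners the barrier in electronic energy at B3LYP-D3(BJ)/def2-SVP in the gas phase is 9.6 kcal/mol higher than counted from the separated molecules. One caution: in a basis of this size each partner borrows the other's basis functions once the two are close, which lowers the complex and the transition state by a few kcal/mol against the separated molecules (basis-set superposition).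

Where does the step end? The two sides show a -51.6 kcal/mol reaction energy between the separate, relaxed molecules of the two sides, in electronic energy at ωB97M-V/def2-TZVP//B3LYP-D3(BJ)/def2-SVP in the gas phase. The blind forecast of -50.0 kcal/mol for the reaction energy in electronic energy between the separate, relaxed molecules of the two sides at ωB97M-V/def2-TZVP//B3LYP-D3(BJ)/def2-SVP in the gas phase was 1.6 kcal/mol too high, which counts as a hit. The path has a -53.8 kcal/mol reaction energy between the minima at the two ends of the path, in electronic energy at ωB97M-V/def2-TZVP//B3LYP-D3(BJ)/def2-SVP in the gas phase. The geometry method gives a -51.6 kcal/mol reaction energy between the minima at the two ends of the path, in electronic energy at B3LYP-D3(BJ)/def2-SVP in the gas phase.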